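How close can someone come to the barrier and the transition state of this step by looking at the structures alone?

Let us begin with what the forecaster could see, and what it could not. It had the structures, the bonds that change, the level, the medium and the question. It had no number from the calculation. The step is this: `C[C:6](=[O:3])[C:7](c1cccnc1)=[C:8]=[O:9].CO[C:1]#[CH:4]>>CO[c:1]1[c:8](=[O:9])[c:7](-c2cccnc2)[c:6](C)[o:3][cH:4]1`. The step drawn here, read from left to right, is a [4+2] cycloaddition of an alpha-oxoketene with an alkyne to a 4H-pyran-4-one. Partner A is `C[C:6](=[O:3])[C:7](=[C:8]=[O:9])c1cccnc1`, which bears O3, C6, C7, C8 and O9, and partner B is `[CH:4]#[C:1]OC`, which bears C1 and C4.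

Read the drawing atom by atom. In partner A, C6 carries the methyl group and the carbonyl oxygen O3, C7 carries the pyridine ring, and C8 is the central ketene carbon, bonded to O9. In partner B, C1 carries the methoxy group and C4 carries the terminal hydrogen. Two bonds form, O3-C4 and C8-C1. The product as drawn contains a new six-membered ring with one oxygen in it.

The forecaster reasoned that C8 was the most electrophilic site of partner A. It expected the main interaction to be attack of the alkyne on C8. It reasoned that the methoxy group would polarise the alkyne and let C1 carry a developing positive charge. The forecaster concluded that bonding from C8 to C1 should be electronically tolerable. It expected O3-C4 to stand noticeably longer than C8-C1 at the transition state. The forecaster judged partner A highly reactive and partner B electron rich. It thought the polarity match of this regiochemistry less than ideal, and it expected that mismatch to raise the barrier somewhat. It also expected a transition state roughly midway along the path, with a central geometry.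

Now we can turn to the calculation, and the energy comes next. One convention applies from here on: barriers are counted from the complex of the two partners; unless something else is named they are given in electronic energy, in the gas phase, at ωB97M-V/def2-TZVP//B3LYP-D3(BJ)/def2-SVP. The step comes with a 29.8 kcal/mol barrier in electronic energy above the complex of the two partners at ωB97M-V/def2-TZVP//B3LYP-D3(BJ)/def2-SVP in the gas phase. The blind forecast of 16.0 kcal/mol for the barrier in electronic energy above the complex of the two partners at ωB97M-V/def2-TZVP//B3LYP-D3(BJ)/def2-SVP in the gas phase lies 13.8 kcal/mol under the calculated value. The calculation also reports a reaction energy of -58.2 kcal/mol in electronic energy between the minima at the two ends of the path at ωB97M-V/def2-TZVP//B3LYP-D3(BJ)/def2-SVP in the gas phase.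

Next, look at the frontier orbitals. Partner B offers the HOMO of partner B at -6.6 eV at B3LYP-D3(BJ)/def2-SVP, and partner A offers the LUMO of partner A at -1.9 eV at B3LYP-D3(BJ)/def2-SVP. The gap from the HOMO of partner B to the LUMO of partner A at B3LYP-D3(BJ)/def2-SVP, 4.8 eV, is smaller than the gap from the HOMO of partner A to the LUMO of partner B at B3LYP-D3(BJ)/def2-SVP, 8.1 eV.

Now for the geometry of the saddle point, one new bond at a time. The optimised structure has an O3-C4 distance of 2.20 Å at the transition state. The forecast of 2.40 Å for O3-C4 is 0.20 Å longer than the calculated value. The other new bond appears with a C8-C1 distance of 2.01 Å. The forecast of 2.05 Å for C8-C1 is 0.04 Å longer than the calculated value and counts as a hit. For comparison, the finished ring has an O3-C4 distance of 1.36 Å at the product end of the path and a C8-C1 distance of 1.48 Å.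

Distances are one measure of the bonding, and electron counts give another. Bond orders are Wiberg bond orders in the IAO basis and charges are IAO charges, at B3LYP-D3(BJ)/def2-SVP. Partner A has taken up 0.14 e of charge at the transition state, and partner B has given up 0.14 e of charge at the transition state. The terminal carbon of the alkyne carries -0.31 e on C4 at the reactant end of the path and -0.16 e on C4 at the transition state. The ketene carbon carries 0.50 e on C8 at the reactant end of the path and 0.43 e on C8 at the transition state.

Last comes the look of the transition state as a whole. The two forming bonds carry a bond order of 0.20 for O3-C4 and a bond order of 0.36 for C8-C1. Within partner A the calculation has a bond order of 1.21 for C6-C7, a bond order of 1.33 for C7-C8 and a bond order of 1.98 for C8-O9. Along the path the bonds change in one stage. O3-C4 has covered 19% of the way to its product bond order at the transition state, and C8-C1 has covered 35% of the way to its product bond order. On average the two forming bonds stand at 27% of their change in bond order, and the calculation gives a synchronicity of 0.70 at the transition state. The blind forecast that the transition state would be central does not hold: the transition state is early.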